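In `C=C[C:9](=O)[CH:2](C)[C-:1]=[NH2+:4]>>C=C[C:9](=O)/[C:1]([NH2:4])=[CH:2]\C`, C9-C1 has to be made and C9-C2 has to be broken: what kind of step is this, and how high is its barrier?

The steps of one class all share one pattern of changing bonds between the same elements; in this step a carbon-carbon bond forms, a carbon-carbon bond breaks, a carbon-carbon single bond becomes a double bond and a carbon-nitrogen double bond becomes a single bond; the members are steps that start from one molecule, taken from a public data set and computed anew. The sorting looks at the changing bonds and at which of them share an atom, at nothing beyond in the molecule; the members hold up to 10 non-hydrogen atoms.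

The reactant is an open-chain ketone. Its carbonyl carbon C9 bears the oxygen, a vinyl group and C2. C2 is a saturated carbon with one hydrogen and a methyl group, and its fourth bond goes to C1. C1 has two neighbours, C2 and N4, and carries a formal negative charge. N4 is joined to C1 by a double bond, holds two hydrogens and carries a formal positive charge. In the step, C9-C2 breaks and C9-C1 forms, and C9 with its oxygen and vinyl group ends up on C1. C1-C2 rises to a double bond and C1-N4 drops to a single bond. At the saddle point C9, C1 and C2 form a ring of three atoms, and N4 lies outside it. The product is a vinyl ketone with no formal charges: C1 now bears C9, an amino group and the new double bond to C2, and C2 bears a hydrogen and the methyl group.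

Both barriers are electronic energies in the gas phase, counted from the minimum at the reactant end of the path, on geometries from B3LYP-D3(BJ)/def2-SVP. From B3LYP-D3(BJ)/def2-SVP to ωB97M-V/def2-TZVP this step's barrier goes from 20.8 kcal/mol to 24.6 kcal/mol: by +3.8 kcal/mol. Among the 137 steps of its class computed alike the median move is +3.5 kcal/mol; between +1.8 kcal/mol and +5.4 kcal/mol lie eight of ten: this step lies inside that span. Take the barrier at B3LYP-D3(BJ)/def2-SVP of a next step computed alike and add the median of its class; the barrier at ωB97M-V/def2-TZVP should lie within 1.9 kcal/mol of that: eight of ten or more of the counted steps lay inside. This step itself: 20.8 kcal/mol at B3LYP-D3(BJ)/def2-SVP against 24.6 kcal/mol at ωB97M-V/def2-TZVP, 3.8 kcal/mol apart; with the median added 24.3 kcal/mol, 0.3 kcal/mol apart: within the allowance. This step is itself among the 137 steps counted.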